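Two bonds have to be made in `[CH2:5]=[S+:8][O-:2].O=C/[CH:9]=[CH:7]/c1ccco1>>O=C[C@H:9]1[CH2:5][S:8][O:2][C@@H:7]1c1ccco1`: the new bond C5-C9 and the new bond O2-C7. None is drawn as breaking outright. C5-S8 drops to a single bond, and C9-C7 drops to a single bond. S8-O2 is drawn as a single bond on both sides, while the formal charges on S8 and O2 are gone from the product. The formyl group stands on C9 and the furan ring on C7. In the product, a ring of five atoms closes through C9, C5, S8, O2 and C7. As drawn, from left to right, this step is a 1,3-dipolar cycloaddition of a sulfine (a thiocarbonyl oxide) to an alkene. The saddle point discussed here is the endo one, with the formyl group s-cis to the reacting C9-C7 double bond, and its reacting atoms form a ring of five atoms.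

How high is that saddle point, and how many different numbers can be quoted for its one height? What happens to the number when the kind of energy, the level and the medium are varied?

A figure needs a convention: energies are given in electronic energy at ωB97M-V/def2-TZVP//B3LYP-D3(BJ)/def2-SVP in the gas phase, unless something else is named, and a barrier is counted from the separated molecules. For this saddle point the calculation finds a barrier in electronic energy above the separated molecules at ωB97M-V/def2-TZVP//B3LYP-D3(BJ)/def2-SVP in the gas phase that comes to 17.2 kcal/mol.

The kinds of energy can now be taken one at a time, starting from that bare electronic energy. Zero-point energy comes in at this stage, and the step then shows a barrier in electronic energy with zero-point energy above the separated molecules at ωB97M-V/def2-TZVP//B3LYP-D3(BJ)/def2-SVP in the gas phase that comes to 18.7 kcal/mol. The enthalpy of activation is the enthalpy of the saddle point minus that of the separated molecules, which places vibrational and thermal terms on top of the electronic energy at constant pressure. Here the computed value is a barrier in enthalpy above the separated molecules at ωB97M-V/def2-TZVP//B3LYP-D3(BJ)/def2-SVP in the gas phase that comes to 18.1 kcal/mol. Free energy in the harmonic treatment brings a barrier in free energy (harmonic, 1 atm) above the separated molecules at ωB97M-V/def2-TZVP//B3LYP-D3(BJ)/def2-SVP in the gas phase that comes to 31.4 kcal/mol. Treating the low modes after Grimme brings a barrier in free energy (low modes after Grimme, 1 atm) above the separated molecules at ωB97M-V/def2-TZVP//B3LYP-D3(BJ)/def2-SVP in the gas phase that comes to 31.8 kcal/mol. A change of standard state leads to a barrier in free energy (harmonic, 1 M) above the separated molecules at ωB97M-V/def2-TZVP//B3LYP-D3(BJ)/def2-SVP in the gas phase that comes to 29.5 kcal/mol. The corresponding figure with the low modes after Grimme is a barrier in free energy (low modes after Grimme, 1 M) above the separated molecules at ωB97M-V/def2-TZVP//B3LYP-D3(BJ)/def2-SVP in the gas phase that comes to 29.9 kcal/mol.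

The same ladder can also be climbed at the level of the geometry. Going from electronic energy to electronic energy with zero-point energy at B3LYP-D3(BJ)/def2-SVP in the gas phase raises the barrier, counted from the separated molecules, by 1.5 kcal/mol. For enthalpy, going from electronic energy to enthalpy at B3LYP-D3(BJ)/def2-SVP in the gas phase moves the barrier, counted from the separated molecules, by 0.8 kcal/mol, which counts as about the same. For free energy, going from electronic energy to free energy (harmonic, 1 atm) at B3LYP-D3(BJ)/def2-SVP in the gas phase raises the barrier, counted from the separated molecules, by 14.2 kcal/mol. With the other standard state, going from electronic energy to free energy (harmonic, 1 M) at B3LYP-D3(BJ)/def2-SVP in the gas phase raises the barrier, counted from the separated molecules, by 12.3 kcal/mol.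

The structures can stay as they are while the method is exchanged. Keeping the structures of the saddle point and of the minima on both sides as B3LYP-D3(BJ)/def2-SVP gave them, the barrier in electronic energy above the separated molecules in the gas phase is 5.8 kcal/mol at B3LYP-D3(BJ)/def2-SVP, 6.2 kcal/mol at B3LYP-D3(BJ)/6-31G(d), 14.9 kcal/mol at B3LYP-D3(BJ)/def2-TZVP, 17.3 kcal/mol at M06-2X/def2-TZVP and 17.2 kcal/mol at ωB97M-V/def2-TZVP. Each of these can then be held against the level of the geometry. Set against B3LYP-D3(BJ)/def2-SVP, B3LYP-D3(BJ)/6-31G(d)//B3LYP-D3(BJ)/def2-SVP moves the barrier, counted from the separated molecules, by 0.4 kcal/mol, which counts as about the same, both in electronic energy in the gas phase. Likewise, set against B3LYP-D3(BJ)/def2-SVP, B3LYP-D3(BJ)/def2-TZVP//B3LYP-D3(BJ)/def2-SVP raises the barrier, counted from the separated molecules, by 9.1 kcal/mol, both in electronic energy in the gas phase. And set against B3LYP-D3(BJ)/def2-SVP, M06-2X/def2-TZVP//B3LYP-D3(BJ)/def2-SVP raises the barrier, counted from the separated molecules, by 11.5 kcal/mol, both in electronic energy in the gas phase.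

Last comes the medium. Going from the gas phase to a conductor-like polarizable continuum model of toluene at B3LYP-D3(BJ)/def2-SVP, in electronic energy, raises the barrier, counted from the separated molecules, by 1.3 kcal/mol, and going from the gas phase to the SMD (solvation model based on density) continuum model of toluene at B3LYP-D3(BJ)/def2-SVP, in electronic energy, raises the barrier, counted from the separated molecules, by 1.1 kcal/mol. For the second solvent, going from the gas phase to a conductor-like polarizable continuum model of acetonitrile at B3LYP-D3(BJ)/def2-SVP, in electronic energy, raises the barrier, counted from the separated molecules, by 2.4 kcal/mol, and going from the gas phase to the SMD (solvation model based on density) continuum model of acetonitrile at B3LYP-D3(BJ)/def2-SVP, in electronic energy, raises the barrier, counted from the separated molecules, by 1.6 kcal/mol.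

Where does the step lead? The path has a -24.6 kcal/mol reaction energy in electronic energy between the minima at the two ends of the path at B3LYP-D3(BJ)/def2-SVP in the gas phase. The step shows a -23.0 kcal/mol reaction energy in electronic energy between the minima at the two ends of the path at ωB97M-V/def2-TZVP//B3LYP-D3(BJ)/def2-SVP in the gas phase.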